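The phenyl member: `C[C:6](c1ccccc1)=[N+:5]=[N-:4].N#C[C:8]#[CH:3]>>C[C@:6]1(c2ccccc2)[N:5]=[N:4][CH:3]=[C:8]1C#N`

The cyano member: `C[C:6](C#N)=[N+:5]=[N-:4].N#C[C:8]#[CH:3]>>C[C@:6]1(C#N)[N:5]=[N:4][CH:3]=[C:8]1C#N`

The two reactions shown share their class: either one, taken from left to right as drawn, is a 1,3-dipolar cycloaddition of a diazo compound to an alkyne.

Both reactions start from the same alkyne, a terminal one: C3 carries a hydrogen, and C8 carries a cyano group. Both also use a diazo carbon, C6, with a methyl group on it. I read the left-hand side of each as two separate molecules: that alkyne and a diazo compound, with C6 double-bonded to N5, N5 double-bonded to N4, a positive charge on N5 and a negative charge on N4. The right-hand side of each is one molecule, a five-membered ring made of C6, N5, N4, C3 and C8, with no formal charges. Two bonds are new on the right: C6-C8 and N4-C3. No bond is gone outright. C6-N5 drops to a single bond, and C8-C3 drops to a double bond. C6 ends up as a ring carbon with four single bonds. The one group that changes is the one on C6: a phenyl ring in the phenyl member, a cyano group in the cyano member. On both sides of each reaction that group sits directly on C6, an atom whose bonds change.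

For both members the reaction energy is taken between the separate, relaxed molecules of the two sides, right-hand side less left-hand side; the same structures, those optimised in the gas phase, are used in both media; which member has the lower, that is the more negative, reaction energy is said only for differences above 1.0 kcal/mol; the level B3LYP-D3(BJ)/def2-SVP and electronic energy are common to the four reaction energies.

For the reaction energy in the gas phase the calculation returns -49.7 kcal/mol for the phenyl member and -45.2 kcal/mol for the cyano member; the difference comes to 4.5 kcal/mol, and the lower value belongs to the phenyl member.

The reaction energies in a conductor-like polarizable continuum model of acetonitrile are -49.5 kcal/mol (the phenyl member) and -45.0 kcal/mol (the cyano member), so that the phenyl member lies 4.5 kcal/mol lower.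

The cyano member's reaction energy less the phenyl member's equals the energy of an exchange on paper, in which the cyano member's reaction runs forwards and the phenyl member's backwards.

Between the gas phase and the conductor-like model of acetonitrile the shifts in reaction energy are +0.2 kcal/mol for the phenyl member, +0.2 kcal/mol for the cyano member: the difference stays at +4.5 kcal/mol, the same to the tenth.

Within the class (329 counted pairs from 315 reactions), a reaction energy shifts by 1.0 kcal/mol in the median, a difference by 0.6 kcal/mol (sizes only); eight in ten differences change by 1.6 kcal/mol at most; for the 261 pairs that can be ranked in the gas phase, the ranking in the conductor-like model of acetonitrile is the same in 227, reversed in none and too close to call in 34; this pair was itself counted.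

Given a further pair from this class, take the difference in the conductor-like model of acetonitrile to be its value in the gas phase: within 1.6 kcal/mol of that value eight times out of ten; of the 261 ranked pairs the ranking survives in 227; one reaction energy alone shifts by 1.0 kcal/mol in the median, more than the 0.6 kcal/mol of a difference but short of double; the accuracy of the continuum model is not what these counts test.

The rule holds exactly here: the difference is the same to the tenth at both settings; in the gas phase as in the conductor-like model of acetonitrile, the lower reaction energy belongs to the phenyl member.

How often such an estimate holds was counted on some computed cases of the class; for further cases it may hold less often.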